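4-chlorophenyl member: `C[C:2]([CH3:9])=[C:4](C)[CH-:5][N+:8]#[C:1]c1ccc(Cl)cc1>>C[C:2](=[CH2:9])/[C:4](C)=[CH:5]\[N:8]=[CH:1]\c1ccc(Cl)cc1`

Cyano member: `C[C:2]([CH3:9])=[C:4](C)[CH-:5][N+:8]#[C:1]C#N>>C[C:2](=[CH2:9])/[C:4](C)=[CH:5]\[N:8]=[CH:1]\C#N`

Taken from left to right as drawn, each of the two reactions is a [1,6] shift of hydrogen from a methyl group, cis to the dipole on the far carbon of the vinyl group, to the nitrile carbon of a C-vinyl nitrile ylide, giving a 2-azatriene.

One swap separates the two drawings: the group on C1 is a 4-chlorophenyl group in the 4-chlorophenyl member and a cyano group in the cyano member. Everything else here goes for both members.

Left-hand side: an open-chain nitrile ylide. Reading along the chain from C1, the atoms are N8, C5, C4, C2 and C9. C5 carries a formal minus charge and N8 a formal plus charge. Nitrogen and carbon share a triple bond at the C1 end of the chain. C9 is a methyl carbon on C2, and H9 is one of its hydrogens.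

Right-hand side: a neutral azatriene with no formal charges. C9 is now a terminal methylene carbon, and C1 carries the former H9 beside its group.

H9-C1 forms and H9-C9 breaks. C9-C2 rises to a double bond. C4-C5 rises to a double bond. C2-C4 drops to a single bond. The carbon-nitrogen triple bond of the left-hand side is a carbon-nitrogen double bond on the right-hand side.

On each side the changed group sits directly on C1, an atom whose bonds change: it is the atom that holds the new bond to the former H9. C9, the atom that gives up H9, stands five bonds from C1 along the chain.

A difference of 1.0 kcal/mol or less is too close to call; above that, the lower reaction energy is the more negative or less positive one; the four reaction energies are computed at B3LYP-D3(BJ)/def2-SVP for the gas phase; neither kind of energy has structures of its own: structures and harmonic frequencies are those of B3LYP-D3(BJ)/def2-SVP; right-hand side less left-hand side, taken between the reactant and the product, each at its lowest located minimum: that is either member's reaction energy; each free energy is that of ideal gases at 1 atm and 298.15 K.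

In electronic energy the reaction energy of the 4-chlorophenyl member is -25.5 kcal/mol and that of the cyano member -20.3 kcal/mol; the two differ by 5.2 kcal/mol, with the 4-chlorophenyl member the lower.

The 4-chlorophenyl member's reaction energy in free energy amounts to -21.8 kcal/mol, the cyano member's to -18.0 kcal/mol; the 4-chlorophenyl member's reaction energy is the lower of the two, by 3.8 kcal/mol.

The difference, the cyano member's reaction energy less the 4-chlorophenyl member's, is itself a reaction energy: that of a formal exchange, the cyano member's reaction run forwards and the 4-chlorophenyl member's run backwards.

The step from electronic energy to free energy changes the reaction energy of the 4-chlorophenyl member by +3.7 kcal/mol and that of the cyano member by +2.3 kcal/mol; the difference reads +5.2 kcal/mol in electronic energy and +3.8 kcal/mol in free energy and so changes by 1.4 kcal/mol.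

From 113 reactions of this class 123 pairs were formed and counted: this change of the kind of energy shifts a reaction energy by 2.1 kcal/mol and the difference within a pair by 0.5 kcal/mol, median sizes; in eight pairs out of ten the difference changes by at most 1.0 kcal/mol; for the 88 pairs that can be ranked in electronic energy, the ranking in free energy is the same in 78, reversed in none and too close to call in 10; this pair is one of the pairs counted for the class.

For one more pair from the class, carry the difference in electronic energy over unchanged; eight times out of ten the difference in free energy lies within 1.0 kcal/mol of that; the lower member stays the lower in 78 of 88 pairs that can be ranked; single reaction energies are shifted at least twice as much, 2.1 kcal/mol against 0.5 kcal/mol in the median; the 1.0 kcal/mol reflects how the differences scatter, not how accurate the harmonic treatment is.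

The rule, applied to this pair, misses by 1.4 kcal/mol, outside the 1.0 kcal/mol allowed; the 4-chlorophenyl member stays the lower member, in electronic energy and in free energy.

How often such an estimate holds was counted on some computed cases of the class; for further cases it may hold less often.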